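`FC(F)(F)[C:3]#[N+:1][O-:2].O=C(C(F)(F)F)[C:4]1=[CH:5]CCC1`

The question: what does the group on C3 do to the step drawn as `FC(F)(F)[C:3]#[N+:1][O-:2].O=C(C(F)(F)F)[C:4]1=[CH:5]CCC1>>O=C(C(F)(F)F)[C@@:4]12CCC[C@@H:5]1[C:3](C(F)(F)F)=[N:1][O:2]2`?

The single change is that group. The trifluoromethyl member starts from `[O-:2][N+:1]#[C:3]C(F)(F)F`, the bromo member from `[O-:2][N+:1]#[C:3]Br`, and both meet the same partner, `O=C([C:4]1=[CH:5]CCC1)C(F)(F)F`. In each three-atom chain, C3 is triply bound to N1, N1 is bound to O2, N1 carries the formal positive charge and O2 the negative one. In the partner, C4 and C5 are the doubly bonded ring carbons; C4 bears a carbonyl group with a trifluoromethyl group of its own, and C5 bears one hydrogen.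

Two bonds form: C3-C5 and O2-C4. A new ring of five atoms closes through C3, N1, O2, C4 and C5, and it shares C4 and C5 with the carbon ring. C5-C4 drops to a single bond, and C3-N1 goes from triple to double as drawn. The varied group therefore sits directly on an atom that gains a bond.

Three things are open. How high is the barrier in each member? What happens at the transition state to the bond at the changed atom, and to its partner bond? Where does the step end?

What follows is electronic energy at ωB97M-V/def2-TZVP on geometries from B3LYP-D3(BJ)/def2-SVP in the gas phase, with each barrier counted from the separated molecules, wherever nothing else is named. Going from the bromo member to the trifluoromethyl member raises the barrier in electronic energy above the separated molecules at ωB97M-V/def2-TZVP//B3LYP-D3(BJ)/def2-SVP in the gas phase by 1.5 kcal/mol, from 7.6 kcal/mol to 9.1 kcal/mol.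

Now the transition states. In both members the reacting atoms form a ring of five atoms, and the arrangement at the carbonyl group on C4 is s-cis. How long is the bond being made at the changed atom, C3-C5? In the calculation, C3-C5 at the transition state of the trifluoromethyl member, 2.17 Å, is shorter than that bond at the transition state of the bromo member, 2.22 Å.

And O2-C4, where N1 stands between O2 and the changed atom? Here, O2-C4 at the transition state of the trifluoromethyl member, 2.56 Å, is longer than that bond at the transition state of the bromo member, 2.51 Å.

How far have the forming bonds come, and how evenly? The bond orders are of Wiberg's kind, in the IAO basis, at B3LYP-D3(BJ)/def2-SVP. The two members are about the same in the mean share of their change in bond order that the two forming bonds have made and the synchronicity, all at the transition state. Within one member the two forming bonds can also be set against each other: at the transition state of the trifluoromethyl member, C3-C5 is further along than O2-C4. Along the path, the transition state is early in both members.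

Where does the step end? For the two products, the reaction energy in electronic energy between the separate, relaxed molecules of the two sides at ωB97M-V/def2-TZVP//B3LYP-D3(BJ)/def2-SVP in the gas phase for the trifluoromethyl member, -54.1 kcal/mol, is higher than that for the bromo member, -56.0 kcal/mol.

Finally, the barrier in electronic energy above the separated molecules at B3LYP-D3(BJ)/def2-SVP in the gas phase for the trifluoromethyl member, 3.0 kcal/mol, is higher than that for the bromo member, 1.7 kcal/mol.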